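`F/[CH:6]=[CH:9]/[CH:3]=[CH2:7].CC(=O)OC[CH:1]=[O:5]`

How does the group on C6 of the diene go along with the barrier when that diene closes a ring onto a carbon-oxygen double bond?

The ring in which the bonds change has six atoms, and the fluoro member shows them all: `F/[CH:6]=[CH:9]/[CH:3]=[CH2:7].CC(=O)OC[CH:1]=[O:5]>>CC(=O)OC[C@H:1]1[CH2:7][CH:3]=[CH:9][C@H:6](F)[O:5]1`. Four of them, C7, C3, C9 and C6, are the carbon chain of the diene `[CH2:7]=[CH:3]/[CH:9]=[CH:6]/F`. The other two, C1 and O5, are the carbon and the oxygen of the carbonyl group in the partner `CC(=O)OC[CH:1]=[O:5]`, whose acetoxymethyl group stays outside the ring. Every member makes the same two new bonds: C7-C1 forms and C6-O5 forms, and with them the ring closes. In the drawn product, C1-O5 drops to a single bond, C7-C3 drops to a single bond, C9-C6 drops to a single bond, and C3-C9 rises to a double bond. The product of the fluoro member, `CC(=O)OC[C@H:1]1[CH2:7][CH:3]=[CH:9][C@H:6](F)[O:5]1`, has a six-membered ring with one double bond in it, between C3 and C9.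

What differs between the members sits on one atom. C6 is an end of the diene, it takes up the new bond to O5, and the varied group stands right on it. The chloro member `[CH2:7]=[CH:3]/[CH:9]=[CH:6]/Cl` carries a chlorine there, as the fluoro member carries a fluorine. The nitro member `[CH2:7]=[CH:3]/[CH:9]=[CH:6]/[N+](=O)[O-]` has C6 bonded to the nitrogen of its nitro group. The hydrogen member `[CH2:7]=[CH:3][CH:9]=[CH2:6]` has a plain methylene end at C6. As drawn, then, the members fall into three groups: two with a halogen on C6, one with a nitrogen on C6, and one with hydrogen alone.

How high are the barriers? Every energy from here on stands on one footing: unless something else is named, an energy here is an electronic energy at ωB97M-V/def2-TZVP on geometries from B3LYP-D3(BJ)/def2-SVP in the gas phase and a barrier is counted from the separated molecules. Each member's transition state is the exo one; the endo paths are not compared here. Start with the two halogens: in the calculation, the barrier in electronic energy above the separated molecules at ωB97M-V/def2-TZVP//B3LYP-D3(BJ)/def2-SVP in the gas phase for the chloro member, 24.8 kcal/mol, is higher than that for the fluoro member, 21.0 kcal/mol. The other two members form the second pair, and for them the calculation has it that the barrier in electronic energy above the separated molecules at ωB97M-V/def2-TZVP//B3LYP-D3(BJ)/def2-SVP in the gas phase for the nitro member, 25.7 kcal/mol, and that for the hydrogen member, 25.9 kcal/mol, are about the same. Over all four members the calculation gives a range of 4.9 kcal/mol between the lowest and the highest value of the barrier in electronic energy above the separated molecules at ωB97M-V/def2-TZVP//B3LYP-D3(BJ)/def2-SVP in the gas phase in the series.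

Which other quantity changes from member to member? One definition comes in at this point: by bond order is meant the Wiberg bond order in the IAO basis, by charge the IAO charge, at B3LYP-D3(BJ)/def2-SVP. How far have the two new bonds come at the transition state? Take the fluoro member: on average the two forming bonds stand at 38% of their change in bond order at the transition state of the fluoro member, and the transition state of the fluoro member is early. Within that pair of bonds, at the transition state of the fluoro member, C6-O5 is less advanced than C7-C1. Now the chloro member: on average the two forming bonds stand at 39% of their change in bond order at the transition state of the chloro member, and the transition state of the chloro member is early. There, at the transition state of the chloro member, C7-C1 is further along than C6-O5. The remaining two members come next. On average the two forming bonds stand at 43% of their change in bond order at the transition state of the nitro member, and the transition state of the nitro member is central. On average the two forming bonds stand at 40% of their change in bond order at the transition state of the hydrogen member, and the transition state of the hydrogen member is central.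

How evenly do the two bonds change? For the halogen pair the calculation arrives at a synchronicity of 0.76 at the transition state of the fluoro member and a synchronicity of 0.77 at the transition state of the chloro member. For the other pair it arrives at a synchronicity of 0.82 at the transition state of the nitro member and a synchronicity of 0.89 at the transition state of the hydrogen member.

Now a quantity of a different kind, the energy between the two sides of each reaction. In rising order of the reaction energy in electronic energy between the separate, relaxed molecules of the two sides at ωB97M-V/def2-TZVP//B3LYP-D3(BJ)/def2-SVP in the gas phase: the fluoro member, -37.4 kcal/mol; the chloro member, -33.9 kcal/mol, and the nitro member, -33.4 kcal/mol, about the same; the hydrogen member, -27.8 kcal/mol. Does the reaction energy go along with the barrier here? Among the four members, in every pair that differs in both, the lower barrier in electronic energy above the separated molecules at ωB97M-V/def2-TZVP//B3LYP-D3(BJ)/def2-SVP in the gas phase goes with the lower reaction energy between the separate, relaxed molecules of the two sides.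

Now the charge on C6, the atom that bears the varied group. In rising order of the charge on C6 at the transition state: the hydrogen member, -0.12 e; the chloro member, -0.01 e; the nitro member, 0.04 e; the fluoro member, 0.29 e. Does the charge on C6 at the transition state go along with the barrier here? Among the four members, in every pair that differs in both, the lower barrier in electronic energy above the separated molecules at ωB97M-V/def2-TZVP//B3LYP-D3(BJ)/def2-SVP in the gas phase goes with the more positive charge on C6 at the transition state.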